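In `N#C[C:7]1=[CH:3][CH:4]=[CH:1]CC1.C[C:2]#[C:6]C=O>>C[C:2]1=[C:6](C=O)[C@:7]2(C#N)CC[C@H:1]1[CH:4]=[CH:3]2` two bonds have to be made, C7-C6 and C1-C2. C7 carries the cyano group and C1 a hydrogen, and these two carbons are the ends of the conjugated pair of double bonds in the six-membered ring. C6 carries the aldehyde group and C2 the methyl group, and these two are the alkyne carbons. In the same step C7-C3 and C4-C1 each drop to a single bond, C3-C4 rises to a double bond, and C6-C2 drops to a double bond. The step drawn here, read from left to right, is a Diels-Alder reaction with an alkyne as the dienophile. Turning an acyl group about its bond to the alkyne carbon can give more than one saddle point, and only one of them is given here, so its barrier is not shown to be the lowest; a check of eight reactions of amide, aldehyde, trifluoromethyl ketone and diester alkynes (b3lyp-d3bj with def2-svp, up to five starts each) found two to four, the two lowest about the same in height on six, close on two.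

One and the same saddle point can be quoted as several numbers, all of them correct. How high does it stand for this step? In which kind of energy, and from which starting point? For a start, what follows is electronic energy at ωB97M-V/def2-TZVP on geometries from B3LYP-D3(BJ)/def2-SVP in the gas phase, with each barrier counted from the separated molecules, wherever nothing else is named. On that footing the saddle point stands at a barrier of 23.0 kcal/mol above the separated molecules, in electronic energy at ωB97M-V/def2-TZVP//B3LYP-D3(BJ)/def2-SVP in the gas phase.

Zero-point energy is the vibrational energy that molecules retain even in their lowest vibrational state. With that term included, the calculation arrives at a barrier of 24.6 kcal/mol above the separated molecules, in electronic energy with zero-point energy at ωB97M-V/def2-TZVP//B3LYP-D3(BJ)/def2-SVP in the gas phase. Enthalpy comes next, with a barrier of 23.8 kcal/mol above the separated molecules, in enthalpy at ωB97M-V/def2-TZVP//B3LYP-D3(BJ)/def2-SVP in the gas phase. Free energy appears first in its harmonic form, as a barrier of 38.4 kcal/mol above the separated molecules, in free energy (harmonic, 1 atm) at ωB97M-V/def2-TZVP//B3LYP-D3(BJ)/def2-SVP in the gas phase. Treating the low modes after Grimme leaves the saddle point with a barrier of 38.6 kcal/mol above the separated molecules, in free energy (low modes after Grimme, 1 atm) at ωB97M-V/def2-TZVP//B3LYP-D3(BJ)/def2-SVP in the gas phase. The standard state is the remaining choice, and the harmonic treatment then has a barrier of 36.6 kcal/mol above the separated molecules, in free energy (harmonic, 1 M) at ωB97M-V/def2-TZVP//B3LYP-D3(BJ)/def2-SVP in the gas phase. The treatment of the low modes at that standard state has a barrier of 36.7 kcal/mol above the separated molecules, in free energy (low modes after Grimme, 1 M) at ωB97M-V/def2-TZVP//B3LYP-D3(BJ)/def2-SVP in the gas phase.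

Up to this point every number has been counted from the separated molecules. The two partners also form a complex at the reactant end of the path, and that minimum is a starting point of its own. Counted from there, the saddle point stands at a barrier of 28.9 kcal/mol above the complex of the two partners, in electronic energy at ωB97M-V/def2-TZVP//B3LYP-D3(BJ)/def2-SVP in the gas phase. The same complex as zero gives a barrier of 31.4 kcal/mol above the complex of the two partners, in free energy (low modes after Grimme, 1 atm) at ωB97M-V/def2-TZVP//B3LYP-D3(BJ)/def2-SVP in the gas phase. How far apart do the two zeros lie? Counted from the complex of the two partners the barrier in electronic energy at B3LYP-D3(BJ)/def2-SVP in the gas phase is 8.4 kcal/mol higher than counted from the separated molecules. The depth of the complex is no sharp number here: in a double-zeta basis close partners borrow each other's basis functions, and that lowers both the complex and the transition state by a few kcal/mol against the separated molecules.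

Where does the step lead? The step comes with a reaction energy that comes to -37.9 kcal/mol between the minima at the two ends of the path, in electronic energy at B3LYP-D3(BJ)/def2-SVP in the gas phase. The step also carries a reaction energy that comes to -41.7 kcal/mol between the minima at the two ends of the path, in electronic energy at ωB97M-V/def2-TZVP//B3LYP-D3(BJ)/def2-SVP in the gas phase.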